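`CN(C)[C:5](=[CH2:3])[O:8][CH2:7]/[CH:4]=[CH:6]/OC(F)(F)F`

Two bonds carry this rearrangement: C3-C6 forms and O8-C7 breaks. The starting material is `CN(C)[C:5](=[CH2:3])[O:8][CH2:7]/[CH:4]=[CH:6]/OC(F)(F)F`. C5 bears the dimethylamino group, it is doubly bonded to the methylene carbon C3, and it is joined through O8 to the allylic methylene C7. From C7 the chain runs on to C4 and then to C6, the alkene carbon that holds the trifluoromethoxy group. The product is `CN(C)[C:5]([CH2:3][C@H:6](OC(F)(F)F)[CH:4]=[CH2:7])=[O:8]`, an amide in which C6 has become a stereocentre next to a vinyl group.

The other four bonds of the set follow from the drawings. C5-O8 rises to a double bond. C7-C4 rises to a double bond. C3-C5 drops to a single bond. C4-C6 drops to a single bond. The atoms C3, C5, O8, C7, C4 and C6 are the ones that react, and at the transition state they form a ring of six atoms, which the calculation finds as a chair.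

What is open? How many stages does the path have? Where on it does the transition state lie? How high is the barrier? And where do the two key bonds stand at each end of the stretch in which the bonds change?

Two conventions come ahead of the numbers. For the bonds, the charges are IAO charges and the bond orders are of Wiberg's kind, in the IAO basis. For the energies, the level is B3LYP-D3(BJ)/def2-SVP in the gas phase and the energies are given in electronic energy, unless something else is named; a barrier is counted from the minimum at the reactant end of the path.

On the overall form of the path, the path runs in one stage.

Now walk along it from the reactant end, with an eye on the gap between C3 and C6 and on the carbon-oxygen bond at the allylic methylene. Near the start, at 3% of the stretch of the path in which the bonds change the electronic energy at B3LYP-D3(BJ)/def2-SVP in the gas phase is 7.7 kcal/mol above the minimum at the reactant end of the path, with C3-C6 at 2.65 Å (bond order 0.06), O8-C7 at 1.48 Å (0.87).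

The next thing to look for is the top of the profile. According to the computed path, the transition state comes at 38% of the stretch of the path in which the bonds change. Judged by how far the bond changes have come, the transition state is early.

How far along is each of the two key bonds when it reaches its midpoint? For the bond to oxygen, O8-C7 is half changed at 39% of the stretch of the path in which the bonds change. For the bond between the two carbons, C3-C6 is half changed at 52% of that stretch.

How high is the top? The geometry's own level gives a barrier in electronic energy above the minimum at the reactant end of the path at B3LYP-D3(BJ)/def2-SVP in the gas phase that comes to 18.6 kcal/mol. A second energy on the same geometries gives a barrier in electronic energy above the minimum at the reactant end of the path at ωB97M-V/def2-TZVP//B3LYP-D3(BJ)/def2-SVP in the gas phase that comes to 24.5 kcal/mol.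

What remains is the product end, where the question is what has become of the carbon-carbon contact and of the link from oxygen to the allylic carbon. There, at 98% of the stretch of the path in which the bonds change the electronic energy at B3LYP-D3(BJ)/def2-SVP in the gas phase is 15.4 kcal/mol below the minimum at the reactant end of the path, with C3-C6 at 1.66 Å (bond order 0.91), O8-C7 at 2.37 Å (0.04).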